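Student: What does it do to this acyl shift if the methyl group on the carbonyl carbon is replaced by an amino group?

Let us read the structures before any number. The methyl member is `[H]/[N:4]=[CH:6]/[C:5](=C)[C:3](C)=O>>C=[C:5]=[CH:6][NH:4][C:3](C)=O`, and the amino member is `[H]/[N:4]=[CH:6]/[C:5](=C)[C:3](N)=O>>C=[C:5]=[CH:6][NH:4][C:3](N)=O`. In both reactants the carbonyl carbon C3 is bonded to C5, which also carries a terminal methylene group and the imine carbon C6. C6 in turn is double-bonded to N4, which bears a hydrogen. Between reactant and product N4-C3 forms and C3-C5 breaks, and the four atoms C3, C5, C6 and N4 make up a ring of four at the saddle point. In the product N4 carries the acyl group and C5 is the middle carbon of an allene. The group that varies sits directly on C3, an atom that gains one bond and gives up another. The oxygen on C3 is the same in both.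

What would one expect from that alone? The forecaster pictured C3 as bridging N4 and C5 at the saddle point, and it reasoned that the nitrogen lone pair would have to attack the carbonyl carbon. The forecaster thought a methyl group on C3 would be largely indifferent to this. The forecaster argued that an amino group would push its lone pair into the carbonyl and would make C3 a poorer target for N4. It reasoned that pyramidalising C3 would disturb the amide-type conjugation of the reactant. The forecaster judged that the urea-like unit of the product would give its stabilisation mostly beyond the saddle point. It therefore expected the methyl member to have the lower barrier, and it also guessed a value for the gap between the two barriers.

Now the energies, with a word on convention: unless something else is named, an energy here is an electronic energy at B3LYP-D3/TZVP in the gas phase, and a barrier is counted from the reactant as the data set optimised it on its own. The energies are the RGD1 data set's own, at B3LYP-D3/TZVP; the set assigned each saddle point to its reaction with a trained classifier and reports no path followed from any of them at a DFT level; bond orders and charges are ours, at B3LYP-D3(BJ)/def2-SVP on the data set's geometries. For the two members the calculation gives this difference: the barrier in electronic energy at B3LYP-D3/TZVP in the gas phase (above the reactant as the data set optimised it on its own) of the amino member lies 11.8 kcal/mol above that of the methyl member. On which member lies below: the blind forecast that the methyl member would have the lower barrier holds: the barrier in electronic energy at B3LYP-D3/TZVP in the gas phase (above the reactant as the data set optimised it on its own) for the methyl member, 52.8 kcal/mol, is lower than that for the amino member, 64.6 kcal/mol. On the size of the gap: the blind forecast of 4.0 kcal/mol for the gap by which the methyl member would lie below the other, both barriers taken in electronic energy at B3LYP-D3/TZVP in the gas phase (above the reactant as the data set optimised it on its own), came out 7.8 kcal/mol too small.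

Next, each member's transition state. A word on terms: by bond order is meant the Wiberg bond order in the IAO basis, by charge the IAO charge, at B3LYP-D3(BJ)/def2-SVP on the data set's geometries. For the two bonds at C3, the calculation finds that the mean share of their change in bond order that the two forming and breaking bonds have made at the transition state of the methyl member, 58%, and that at the transition state of the amino member, 61%, are about the same. On position, the transition state of the methyl member is central, and the transition state of the amino member is late. On how evenly the bonds change, the synchronicity at the transition state of the methyl member, 0.89, is smaller than that at the transition state of the amino member, 0.95. On where the step finishes, the reaction energy in electronic energy at B3LYP-D3/TZVP in the gas phase (between the molecules of the two sides, each as the data set optimised it on its own) for the amino member, 8.5 kcal/mol, is higher than that for the methyl member, 1.4 kcal/mol.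

The charges come next, beginning with the atom that bears the varied group. According to the calculation, the charge on C3 at the transition state of the amino member, 0.47 e, is more positive than that at the transition state of the methyl member, 0.40 e. The nitrogen shows up as N4 with a charge of -0.26 e at the transition state of the methyl member and as N4 with a charge of -0.24 e at the transition state of the amino member. For the carbon that gives up the acyl group, the calculation finds that the charge on C5 at the transition state of the amino member, -0.23 e, is more negative than that at the transition state of the methyl member, -0.15 e.

Which charge on C5 goes with the lower barrier here?

In this pair the lower barrier in electronic energy at B3LYP-D3/TZVP in the gas phase goes with the less negative charge on C5 at the transition state.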